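`F[c:6]1nc[cH:9][n:5][n:2]1.COc1cccc(C[C:4]#[CH:1])c1`

How far does the barrier of this step depend on the kind of calculation, and what do I allow for on a next step of the same kind?

Look at the groups on the reacting atoms as you read the drawing: C6 carries fluorine, C9 and C1 each carry hydrogen, and C4 carries a methylene group that links it to a methoxyphenyl ring. The whole reaction is `F[c:6]1nc[cH:9][n:5][n:2]1.COc1cccc(C[C:4]#[CH:1])c1>>COc1cccc(C[c:4]2[c:6](F)nc[cH:9][cH:1]2)c1.[N:5]#[N:2]`.

As drawn, from left to right, this step is a Diels-Alder reaction of a triazine or pyridazine with an alkyne in which dinitrogen leaves in the same kinetic step. From the saddle point the path followed at this level leads down to the aromatic ring and dinitrogen and passes the bicyclic adduct's geometry without stopping at a minimum.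

Take the triazine, `F[c:6]1nc[cH:9][n:5][n:2]1`. It is a six-membered ring of three nitrogen and three carbon atoms, with N2 and N5 bonded to each other. C6 stands between N2 and the third ring nitrogen, which bears no label, and C9 is bonded to N5 and to an unlabelled ring carbon that carries hydrogen. C6 and C9 lie opposite each other across the ring. The partner, `[CH:1]#[C:4]Cc1cccc(OC)c1`, is a terminal alkyne with C4-C1 as its triple bond, and on its benzene ring the methoxy group stands meta to the methylene group. Two bonds form, C6-C4 and C9-C1. Two bonds break, C6-N2 and N5-C9, and N2 and N5 depart bonded to each other as dinitrogen, `N#N`. What is new in `COc1cccc(C[c:4]2[cH:1][cH:9]cn[c:6]2F)c1` is a pyridine ring, in which C6 with its fluorine is bonded to C4 with its methoxybenzyl group.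

Gas phase, electronic energies, barriers from the separated molecules; the geometries come from B3LYP-D3(BJ)/def2-SVP. +5.1 kcal/mol: by so much this step's barrier moves from B3LYP-D3(BJ)/def2-SVP, 17.1 kcal/mol, to B3LYP-D3(BJ)/def2-TZVP, 22.2 kcal/mol. The class's own record, 296 steps computed alike: a median move of +3.5 kcal/mol, eight of ten from +2.7 kcal/mol to +5.0 kcal/mol: this step lies over the upper end of that span. On a next step computed alike the B3LYP-D3(BJ)/def2-SVP barrier and the class's median together estimate the barrier that B3LYP-D3(BJ)/def2-TZVP would give, allowance 1.5 kcal/mol: it held in eight of ten or more of these steps. With no median added, this step's two barriers, 17.1 kcal/mol and 22.2 kcal/mol, are 5.1 kcal/mol apart; the class's median added gives a sum of 20.6 kcal/mol, 1.6 kcal/mol away: outside the allowance. This step belongs to the 296 steps counted.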